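`C/[CH:1]=[N:7]\O.O=[CH:5][OH:6]`

A ring of four atoms, C1, N7, C5 and O6, stands at the saddle point of the reaction `C/[CH:1]=[N:7]\O.O=[CH:5][OH:6]>>C[CH:1]([N:7](O)[CH:5]=O)[OH:6]`. The steps classed with this one are steps that start from two molecules, taken from a public data set and computed anew; they share one pattern of bonds with it: a carbon-nitrogen bond forms, a carbon-oxygen bond forms, a carbon-oxygen bond breaks and a carbon-nitrogen double bond becomes a single bond. In the steps of one class the same bonds change and the same ones share an atom; the members have at most 10 non-hydrogen atoms.

One molecule is the oxime of acetaldehyde. Its carbon C1 carries a methyl group and one hydrogen and is doubly bonded to N7, and N7 carries a hydroxyl group. The other molecule is formic acid, whose carbon C5 carries one hydrogen, a doubly bonded oxygen and the hydroxyl oxygen O6. C1 and N7 come from the oxime, and C5 and O6 come from the acid. N7-C5 forms, joining the nitrogen of the oxime to the carbon of the acid. C1-O6 forms, joining the carbon of the oxime to the hydroxyl oxygen of the acid. C5-O6 breaks, which parts the acid into two fragments, one on each end of the oxime unit. C1-N7 drops to a single bond. The product is one molecule. C1 now bears the hydroxyl oxygen O6 and a single bond to N7, beside its methyl group and hydrogen, and has four single bonds. N7 now bears C5 and has three single bonds. At C5, the nitrogen N7 has taken the place of the oxygen O6, and C5 is the carbon of a formyl group on that nitrogen.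

The two barriers told here count from the separated molecules; in this class two molecules meet at the saddle point; all at B3LYP-D3(BJ)/def2-SVP, geometries and harmonic frequencies too, as ideal gases at 298.15 K and 1 atm each. From electronic to Gibbs free energy a barrier adds three changes: zero-point energy, thermal enthalpy, and entropy times minus the temperature. For this step the calculation gives 43.9 kcal/mol in electronic energy and 57.8 kcal/mol in free energy: its correction is +13.9 kcal/mol. The entropy term alone comes to +14.1 kcal/mol: at the saddle point two molecules move as one unit, and free motion has turned into vibration. Four in five of 65 counted steps of the class show a correction from +10.7 kcal/mol to +14.0 kcal/mol, median +12.3 kcal/mol; this step's correction lies inside that range. Adding 12.3 kcal/mol to the electronic barrier of each of these steps gave the one in free energy to within 1.7 kcal/mol in at least four cases in five: the margin to keep. Here: 43.9 kcal/mol plus 12.3 kcal/mol makes 56.2 kcal/mol, against 57.8 kcal/mol computed: 1.6 kcal/mol apart, inside the margin.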